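`c1cncc([C:5]#[CH:4])c1.C[S:1][OH:8]`

C4-H8, C5-S1 and O8-H8 are the bonds to make and break in `c1cncc([C:5]#[CH:4])c1.C[S:1][OH:8]>>C[S@:1]([C:5](c1cccnc1)=[CH2:4])=[O:8]`. The step drawn here, read from left to right, is a syn addition of a sulfenic acid to an alkyne over five centres, giving the vinyl sulfoxide. Two bonds form and one breaks. H8 starts on O8 of the sulfenic acid `C[S:1][OH:8]`, in which S1 carries a methyl group and the hydroxyl oxygen O8. The alkyne `[CH:4]#[C:5]c1cccnc1` has its triple bond on a pyridine ring: C4 is the end carbon and bears one hydrogen, while C5 is bonded straight to a ring carbon, and one further ring carbon separates that position from the ring nitrogen. O8-H8 breaks and H8 goes onto C4, where C4-H8 forms. C5-S1 forms at the ring-bearing alkyne carbon. C4-C5, a triple bond in `[CH:4]#[C:5]c1cccnc1`, is a double bond in `[CH2:4]=[C:5](c1cccnc1)[S@@:1](C)=[O:8]`, and S1-O8 goes from a single to a double bond. In that product C4 is a methylene end, C5 bears the pyridine ring and S1, and S1 bears the methyl group and O8 as a sulfoxide oxygen, with the sulfur drawn as a stereocentre. Counted from the separated molecules: electronic energies, gas phase, geometries from B3LYP-D3(BJ)/def2-SVP throughout. This step's barrier is 6.2 kcal/mol at B3LYP-D3(BJ)/def2-SVP and 7.8 kcal/mol at B3LYP-D3(BJ)/def2-TZVP: it moves by +1.6 kcal/mol. Among the 338 steps of its class computed alike the median move is +1.7 kcal/mol; between +1.2 kcal/mol and +2.8 kcal/mol lie eight of ten: this step lies inside that span. The B3LYP-D3(BJ)/def2-TZVP barrier of a next step computed alike is estimated from its B3LYP-D3(BJ)/def2-SVP barrier by adding the class's median, and 1.1 kcal/mol is the allowance: in eight of ten cases or more a counted step stayed within the allowance. Left as it stands, this step's 6.2 kcal/mol at B3LYP-D3(BJ)/def2-SVP lies 1.6 kcal/mol from its barrier at B3LYP-D3(BJ)/def2-TZVP; the median puts the sum at 7.9 kcal/mol, a distance of 0.1 kcal/mol: within the allowance. This step belongs to the 338 steps counted.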